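Exam question: follow the step `c1cncc(-c2ccc([C:5]3=[CH:7][C:9](=[O:4])[C:6](=[O:1])[O:2]3)cc2)c1>>c1cncc(-c2ccc([C:5]([CH:7]=[C:9]=[O:4])=[O:2])cc2)c1.[C-:6]#[O+:1]` from its reactant end to its product end and say which bonds change, how high the barrier is and where the transition state lies.

The answer starts from the drawing. The reactant `c1cncc(-c2ccc([C:5]3=[CH:7][C:9](=[O:4])[C:6](=[O:1])[O:2]3)cc2)c1` holds a five-membered ring of C5, C7, C9, C6 and O2. C6 carries the carbonyl oxygen O1 and stands between the ring oxygen O2 and C9. Next to it, C9 carries a second carbonyl oxygen, O4, and is bonded to C7, which bears the one hydrogen of the ring. C5 lies between C7 and O2: it is double-bonded to C7, single-bonded to O2, and carries the aryl group, a benzene ring with a pyridine ring at the para position. On the other side of the arrow stand `[C-:6]#[O+:1]`, made of C6 and O1, and `c1cncc(-c2ccc([C:5]([CH:7]=[C:9]=[O:4])=[O:2])cc2)c1`, in which C5 carries O2 as a carbonyl oxygen and still bears the aryl group, while C9 is double-bonded to C7 and to O4.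

As drawn, from left to right, this step is a loss of carbon monoxide from a furan-2,3-dione to an alpha-oxoketene.

As drawn, two bonds break, O2-C6 and C6-C9, and none forms. C6 is the atom common to both, and it leaves with O1. O2-C5 rises to a double bond, C9-C7 rises to a double bond, C6-O1 rises to a triple bond, and C7-C5 drops to a single bond, in the same step.

The path can now be followed from the reactant end. For the numbers on this path, what follows is electronic energy at B3LYP-D3(BJ)/def2-SVP in the gas phase wherever nothing else is named, with each barrier counted from the minimum at the reactant end of the path. By bond order is meant the Wiberg bond order in the IAO basis. The atom to look at is C6, with its bonds to O2 and to C9: 2% into the stretch of the path in which the bonds change, the electronic energy at B3LYP-D3(BJ)/def2-SVP in the gas phase stands at 6.0 kcal/mol above the minimum at the reactant end of the path; O2-C6 is 1.49 Å long (bond order 0.87), C6-C9 is 1.62 Å long (0.83).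

How high is the barrier on this path? The calculation finds a 28.5 kcal/mol barrier in electronic energy above the minimum at the reactant end of the path at B3LYP-D3(BJ)/def2-SVP in the gas phase. Right beside it stands a 28.1 kcal/mol barrier in electronic energy above the minimum at the reactant end of the path at ωB97M-V/def2-TZVP//B3LYP-D3(BJ)/def2-SVP in the gas phase.

Where does the transition state lie? The transition state comes at 49% of the stretch of the path in which the bonds change, and judged by how far the bond changes have come, the transition state is late.

Do the two bonds at C6 break together or one after the other? Along the path C6-C9 lags behind O2-C6. At the saddle point itself, O2-C6 is further along than C6-C9 at the transition state. Placed on the path, O2-C6 is half changed at 26% of the stretch of the path in which the bonds change, and C6-C9 is half changed at 43% of that stretch. Along the path the bonds change in one stage.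

Back at C6, the distances to O2 and to C9 are what to read: 97% into the stretch of the path in which the bonds change, the electronic energy at B3LYP-D3(BJ)/def2-SVP in the gas phase stands at 23.7 kcal/mol above the minimum at the reactant end of the path; O2-C6 is 2.46 Å long (bond order 0.08), C6-C9 is 2.69 Å long (0.05).

The point at 97% of that stretch is not the path's end: its energy stands 4.4 kcal/mol above the minimum at the product end of the path. The step has a reaction energy in electronic energy between the minima at the two ends of the path at B3LYP-D3(BJ)/def2-SVP in the gas phase that comes to 19.3 kcal/mol.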